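Which bonds have to be made and broken in `CC[C:5](C)=[N+:1]=[N-:4].C[CH:6]=[CH2:3]>>CC[C@:5]1(C)[N:1]=[N:4][CH2:3][C@@H:6]1C`, and what sits at the reacting atoms? As drawn, from left to right, this step is a 1,3-dipolar cycloaddition of a diazo compound to an alkene. C5-C6 forms and N4-C3 forms, and these two are the new bonds of the product; no bond is lost outright. C5-N1 drops to a single bond, and C6-C3 drops to a single bond. On the left stand two molecules. One is the diazo compound, in which C5 carries a methyl group and an ethyl group and is double-bonded to N1, with a formal positive charge on N1 and a formal negative charge on N4. The other is propene, in which C6 carries a methyl group and one hydrogen and C3 is the methylene end. On the right stands one neutral molecule with a five-membered ring of C5, N1, N4, C3 and C6, and a double bond between N1 and N4. C5 and C6 are drawn as stereocentres of defined configuration. Reaction energies are differences between the separate, relaxed molecules of the two sides; the geometries come from B3LYP-D3(BJ)/def2-SVP and stay the same at both levels; all energies are electronic energies in the gas phase. For this step the calculation gives a reaction energy of -26.2 kcal/mol at B3LYP/def2-SVP and of -34.2 kcal/mol at B3LYP-D3(BJ)/def2-SVP; that is a shift of -8.0 kcal/mol. Within the class, over 719 counted steps, the median shift is -7.8 kcal/mol, with eight of ten between -9.7 kcal/mol and -6.3 kcal/mol; this step is among those counted and lies inside that span. For a further step in this class, the reaction energy at B3LYP-D3(BJ)/def2-SVP is estimated as the one at B3LYP/def2-SVP less 7.8 kcal/mol, with a margin of 1.9 kcal/mol, as far as that span reaches from the median; the margin is on the shift between the two levels alone, not on how accurate either level is. Worked on this step, -26.2 kcal/mol less 7.8 kcal/mol makes -34.0 kcal/mol; the calculation at B3LYP-D3(BJ)/def2-SVP has -34.2 kcal/mol; the difference, 0.2 kcal/mol, is inside the margin.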